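Good, let us stand at the reactant end of the path, before any bond has started to change. You have one molecule there, and the step as drawn is `c1ccc([C:5](COC/[CH:7]=[CH:4]/[CH:9]=[CH2:2])=[CH2:3])nc1>>c1ccc([C@@:5]23COC[C@H:7]2[CH:4]=[CH:9][CH2:2][CH2:3]3)nc1`. As drawn, from left to right, this step is an intramolecular Diels-Alder reaction.

So what is in that reactant? Read along the chain from the terminal methylene carbon C2. C2 is double-bonded to C9, C9 is singly bonded to C4, and C4 is double-bonded to C7. That gives you four carbons in a row, a diene with C2 and C7 as its ends. Now find the other reacting unit: C5 is double-bonded to the methylene carbon C3, and that pair is the alkene. What links the two units? A tether of three atoms runs from C5 through a methylene group, an ether oxygen and another methylene group, and it ends on C7.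

What sits on the reacting atoms? C2 and C3 are methylene ends and carry hydrogens alone. C9 and C4 each carry one hydrogen. C7 carries one hydrogen and the tether. C5 carries no hydrogen: it holds one end of the tether and a pyridine ring, bound through the ring carbon next to the ring nitrogen. The ether oxygen stands one methylene group away from each of C5 and C7.

Which bonds have to change? Two bonds form. C2-C3 forms between the two methylene ends, and C7-C5 forms between the two carbons that carry the tether. None of the drawn bonds breaks, but four change order. C3-C5 drops to a single bond. C4-C7 drops to a single bond. C2-C9 drops to a single bond. C9-C4 rises to a double bond.

And what comes out? Look at the product `[CH:9]1=[CH:4][C@@H:7]2COC[C@@:5]2(c2ccccn2)[CH2:3][CH2:2]1`. It has a six-membered carbon ring made of C2, C3, C5, C7, C4 and C9, with its one double bond between C4 and C9. The tether now closes a five-membered ring made of C5, its methylene group, the oxygen, the other methylene group and C7. The two rings share the bond between C5 and C7. C5 ends up with four carbon neighbours, one of them in the pyridine ring.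

Energies are electronic, at B3LYP-D3(BJ)/def2-SVP in the gas phase, counted from the minimum at the reactant end of the path; how far a bond has come means the share made of its change in Wiberg bond order between the path's two ends. 16.5 kcal/mol up to the saddle point, -28.6 kcal/mol from end to end of the path. The saddle point has C2-C3 at 2.20 Å (bond order 0.40) and C7-C5 at 2.33 Å (bond order 0.25). The 166 steps of its class, computed alike, have a median of 35% for how far the two forming bonds have come at the saddle point, and eight of ten lie between 33% and 38%; here it is 33% on the mean: this step lies at the lower edge of that span, within a point of its end. Halved at the median of their reaction energies, -36.3 kcal/mol, these steps show a median of 34% at the saddle points of the more downhill half and of 37% in the other half: in this class the bonds have come less far at the saddle points of the more downhill steps; this step is of the less downhill half. Taken class by class, 87 classes computed alike: the classes' saddle points lie at a median of 27% in the third with the most downhill median reaction energies (-107.9 kcal/mol to -31.5 kcal/mol), 39% in the middle third, 51% in the third at the uphill end (-9.5 kcal/mol to +39.7 kcal/mol); this step's class, at -36.3 kcal/mol, belongs to the first third; for related steps textbooks know this direction, the more downhill the earlier the saddle point, as the Hammond postulate. On a next step of this step's class allow for 3 points to either side of the class's median: eight of ten or more of its steps lie within that; less far the more downhill that next step is.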